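Notes to self, starting from the groups around the reacting atoms in `CS[C@]1(C)C[C@H:4]2[N:9]=[N:5][C@@H:1]1[CH:6]=[N:8]2>>CS[C@]1(C)C[CH:4]=[N:8][CH:6]=[CH:1]1.[N:5]#[N:9]`. C1 and C4 are the two bridgeheads of the left-hand molecule, and each carries one hydrogen. C1 is bonded directly to the ring carbon bearing a methylthio group and a methyl group. C4 is bonded to the methylene group, which links it to that same carbon.

The step drawn here, read from left to right, is a retro-Diels-Alder loss of dinitrogen from the bicyclic adduct of an azine and an alkene.

Left side: one bicyclic molecule, with three two-atom bridges between C1 and C4. One is N5-N9, drawn double, with N5 on C1 and N9 on C4. One is N8-C6, drawn double, with C6 on C1 and N8 on C4. The third is the methylene group plus the carbon bearing the sulfur. Right side: two separate molecules. One is dinitrogen, built from N5 and N9. The other is `CS[C@@]1(C)[CH:1]=[CH:6][N:8]=[CH:4]C1`, a single ring of six atoms, one of them nitrogen. In it, N8 stands between C4 and C6. C1-N5 breaks and N9-C4 breaks. Nothing joins atoms that were unbonded on the left; what is new on the right is multiple bonding. N5-N9 rises to a triple bond. C1-C6 rises to a double bond, and C4-N8 rises to a double bond. N8-C6 drops to a single bond.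

Electronic energies in the gas phase are used throughout; both levels are run on one set of geometries, from B3LYP-D3(BJ)/def2-SVP; by reaction energy is meant the difference between the separate, relaxed molecules of the two sides. The reaction energy of this step is -34.2 kcal/mol at B3LYP-D3(BJ)/def2-SVP, -40.1 kcal/mol at B3LYP-D3(BJ)/def2-TZVP; that is a shift of -5.9 kcal/mol. In this class, with 538 steps counted, the same change of level shifts the reaction energy by -5.9 kcal/mol in the median, by -6.4 kcal/mol to -5.3 kcal/mol in eight of ten; among those counted, this step lies inside that span. On a further step of the class, its reaction energy at B3LYP-D3(BJ)/def2-SVP less 5.9 kcal/mol stands for the one at B3LYP-D3(BJ)/def2-TZVP, usually to within 0.6 kcal/mol, as far as that span reaches from the median; such a margin covers the move from one level to the other and says nothing of the error left at the second. On this step -34.2 kcal/mol less 5.9 kcal/mol gives -40.1 kcal/mol, which is the value computed at B3LYP-D3(BJ)/def2-TZVP to the tenth.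

How often such an estimate holds was counted on some computed cases of the class; for further cases it may hold less often.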